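Two bonds have to change in `CCOC(=O)[CH2:9][N+:4]#[C-:6]>>CCOC(=O)[CH2:9][C:6]#[N:4]`: C9-C6 has to be made and C9-N4 has to be broken. As drawn, from left to right, this step is a rearrangement of an isocyanide to a nitrile. The reactant is an ethyl ester, and the carbonyl carbon of that ester carries the methylene carbon C9. C9 has four neighbours as drawn: two hydrogens, the carbonyl carbon and N4. N4 has a formal positive charge and stands between C9 and C6 in the chain of atoms. C6 is the terminal carbon of the reactant, with a formal negative charge; its one bonded neighbour is N4, to which it is joined by a triple bond. C9 and C6 share no bond in the reactant, although both are bonded to N4. Neither side of the arrow holds a ring, and both sides contain the same atoms, so reactant and product are isomers. The ethyl group, the ester oxygen and the carbonyl group are joined in the same way on both sides, and both hydrogens stay on C9. N4 and C6 also remain joined by a triple bond on both sides. C9-N4 breaks, and C9-C6 forms as the new bond. In the product, `CCOC(=O)[CH2:9][C:6]#[N:4]`, C9 bears a cyano group through C6, N4 is the terminal atom of the chain, and neither N4 nor C6 carries a formal charge. Both barriers are electronic energies in the gas phase, counted from the reactant at its lowest located minimum, on geometries from B3LYP-D3(BJ)/def2-SVP. -3.2 kcal/mol: by so much this step's barrier moves from B3LYP-D3(BJ)/def2-SVP, 43.6 kcal/mol, to B3LYP-D3(BJ)/def2-TZVP, 40.4 kcal/mol. Its class, 192 steps computed alike, has a median of -2.8 kcal/mol for that change, with eight of ten from -3.4 kcal/mol to -2.5 kcal/mol: this step lies inside that span. Add the class's median to a barrier at B3LYP-D3(BJ)/def2-SVP: in eight of ten or more of these steps the sum lay within 0.6 kcal/mol of the barrier at B3LYP-D3(BJ)/def2-TZVP; on a next step of the class allow for as much. For this step the sum is 40.8 kcal/mol and the barrier at B3LYP-D3(BJ)/def2-TZVP 40.4 kcal/mol: 0.4 kcal/mol apart, within the allowance.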